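Look first at the bonds in this step: `Cc1c(-c2ccccc2)nnn1-c1cc[c:4]([I:1])cc1.[Cu:2]<-1(<-[n]2ccc(cc2-c2[n]1ccc(C(C)(C)C)c2)C(C)(C)C)[N:3]1CCCC1=O>>[Cu:2]<-1([c:4]2ccc(-n3c(C)c(nn3)-c3ccccc3)cc2)([N:3]2CCCC2=O)(<-[n]2c(cc(C(C)(C)C)cc2)-c2cc(C(C)(C)C)cc[n]21)[I:1]`. In the drawing Cu2-C4 and Cu2-I1 form while C4-I1 breaks. What happens here is the cleavage of an aryl-halogen bond at a neutral copper complex, an oxidative addition. I1 sits on C4 of a benzene ring, and the carbon para to C4 carries a triazole bearing a methyl and a phenyl group. The ligands on Cu2 at the start include di-tert-butylbipyridine and a deprotonated pyrrolidinone. Behind both geometries and energies stands OrbMol v2, which is a neural network potential. At the start the two molecules make up one complex. The aryl halide is not yet bound to Cu2 at the start, and its approach is part of the climb. The complex was taken as a singlet throughout.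

The forecaster was given the drawing, the kind of step, the method and a note on the starting form, but no number. The forecaster read Cu2 as an electron-rich centre held at three points, with the neutral bipyridine and above all the anionic N3 pushing density onto the metal and raising its filled orbitals enough to attack the carbon-iodine antibonding orbital. Copper still resisted reaching the trivalent state, which pointed the forecaster to a clearly uphill step and a substantial barrier. The triazolyl group was judged mildly electron-withdrawing, a slight help to charge flowing into the arene, but too remote to chelate, and the tert-butyl groups seemed too far from the metal to cost much. The forecaster pictured the saddle point as a late triangle of Cu2, C4 and I1 with considerable charge passing to iodine, with the copper-carbon bond already almost at its final length. The forecaster reasoned that in the gas phase, starting from a dispersion-held encounter minimum, nothing stood by to stabilise the charge separation. The forecaster also placed the product above the start, its strong copper-aryl bond offset by a weak copper-iodine bond and a strained coordination sphere, leaving a modest barrier for return.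

OrbMol v2 aims to copy ωB97M-V/def2-TZVPD; a small network trained at that level on similar steps corrected its electronic energies. The electronic energies hold no zero-point energy. Gas-phase electronic energy is meant, counted from the starting minimum, unless noted. The step costs a climb of 34.3 kcal/mol in electronic energy to the saddle point. Only one starting arrangement and conformer of the partners was followed. The forecast of 26.0 kcal/mol for the barrier in electronic energy ended up 8.3 kcal/mol too low. Alongside it stands an activation barrier of 32.5 kcal/mol in free energy (298 K, one atmosphere, low modes after Grimme). The thermal terms were taken from the potential without the correction. Counted from the start, the final form is 28.5 kcal/mol higher in electronic energy. The forecast of 10.0 kcal/mol for end minus start in electronic energy turned out 18.5 kcal/mol too low. That leaves a barrier that comes to 5.8 kcal/mol in electronic energy for the way back. In free energy at 298 K, end minus start is 25.8 kcal/mol.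

Now the geometry. C4-I1 is 2.09 Å in the reactant form, 2.43 Å at the transition state and 3.05 Å in the product form. The guess of 2.40 Å for C4-I1 in the transition state came out 0.03 Å too short. Cu2-C4 runs from 2.06 Å at the saddle point to 1.90 Å in the product form. The forecast of 2.00 Å for Cu2-C4 at the saddle lay 0.06 Å too short. Cu2-I1 is 2.53 Å at the transition state and 2.49 Å in the product form. Cu2-N3 goes from 1.97 Å in the transition structure to 1.89 Å in the product form. At the transition state the angle C4-Cu2-I1 is 63°, in the product form 87°. The angle N3-Cu2-C4 is 90° in the transition state and 84° in the product form. Only this one step of the cycle was computed. At the end of this step one nitrogen of the chelating ligand is held only loosely by copper.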